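`C/[N:6]=[N+:7](\C)[N-:5]C(=O)C(F)(F)F.CC(C)[C:4]#[CH:2]>>CC(C)[C:4]1=[CH:2][N:5](C(=O)C(F)(F)F)[N:7](C)[N:6]1C`

`C/[N:6]=[N+:7](\C)[N-:5]C(=O)C(F)(F)F.c1coc([C:4]#[CH:2])n1>>C[N:6]1[N:7](C)[N:5](C(=O)C(F)(F)F)[CH:2]=[C:4]1c1ncco1`

The two reactions drawn here belong to one class: read from left to right, each is a 1,3-dipolar cycloaddition of an azimine to an alkyne.

The same azimine enters the isopropyl member and the oxazol-2-yl member: an open chain of three nitrogen atoms, N6, N7 and N5. N6 carries a methyl group and is joined to N7 by a double bond. N7, the central atom, carries the second methyl group and the formal positive charge. N5 carries the formal negative charge and a trifluoroacetyl group, bonded to it through the carbonyl carbon. The partner in each member is a terminal alkyne, with a triple bond between C2, which bears hydrogen, and C4, which bears the substituent. Two bonds form in each reaction, N6-C4 and N5-C2, joining the ends of the nitrogen chain to the two alkyne carbons. No bond is drawn as breaking; N6-N7 drops to a single bond, and C4-C2 goes from a triple to a double bond. The one group that is changed stands on C4, an atom that gains a bond: an isopropyl group, attached through its central carbon, in the isopropyl member, and an oxazole ring, attached through the carbon between its oxygen and its nitrogen, in the oxazol-2-yl member. Each product is a neutral five-membered ring of three nitrogen atoms and two carbon atoms. In it, N5 keeps the trifluoroacetyl group, N6 and N7 keep their methyl groups, and C2 keeps its hydrogen.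

Which barrier is the lower is said only for gaps over 1.0 kcal/mol; no structure is optimised anew for either level: the geometries are those of B3LYP-D3(BJ)/def2-SVP; for either member a barrier is the height above the separated molecules; electronic energy and the gas phase apply to every barrier here. At B3LYP-D3(BJ)/def2-SVP one finds a barrier of 5.8 kcal/mol for the isopropyl member and of 3.2 kcal/mol for the oxazol-2-yl member: the two lie 2.6 kcal/mol apart, and the oxazol-2-yl member has the lower barrier. At ωB97M-V/def2-TZVP the barrier is 12.5 kcal/mol for the isopropyl member and 9.6 kcal/mol for the oxazol-2-yl member, a gap of 2.9 kcal/mol with the oxazol-2-yl member as the lower. With the change of level the isopropyl member's barrier moves by +6.7 kcal/mol and the oxazol-2-yl member's by +6.4 kcal/mol; the oxazol-2-yl member's barrier less the isopropyl member's makes a gap of -2.6 kcal/mol before the change and of -2.9 kcal/mol after, a move of 0.3 kcal/mol. Among 354 counted pairs that 297 reactions of the class form, barriers move by 6.0 kcal/mol in the median, gaps by 0.5 kcal/mol, each taken without its sign; in eight of ten pairs the gap moves by 1.6 kcal/mol at most; of the 213 pairs with a called gap at B3LYP-D3(BJ)/def2-SVP the order is the same at ωB97M-V/def2-TZVP for 187, the other way round for 1 and too close to call for 25; this pair is one of those counted. Should a further pair of this class come up, take the gap at B3LYP-D3(BJ)/def2-SVP as the estimate of the gap at ωB97M-V/def2-TZVP, usually to within 1.6 kcal/mol; a barrier by itself moves by 6.0 kcal/mol in the median, at least twice as far as a gap (0.5 kcal/mol); none of these numbers says how accurate either level is. For this pair the gap's move is 0.3 kcal/mol: within the 1.6 kcal/mol that covers eight cases of ten; the oxazol-2-yl member has the lower barrier at B3LYP-D3(BJ)/def2-SVP and at ωB97M-V/def2-TZVP alike: the order holds.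

How often such an estimate holds was counted on some computed cases of the class; for further cases it may hold less often.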